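`CC(C)O[C@H]1C[C@:2]2(C)[N:8]=[N:5][C@H:3]1[N:1]=[N:7]2>>CC(C)O[C@H]1C[C:2](C)=[N:8][N:5]=[CH:3]1.[N:1]#[N:7]`

`C[C@@:2]12CC[C@@H:3]([N:5]=[N:8]1)[N:1]=[N:7]2>>C[C:2]1=[N:8][N:5]=[CH:3]CC1.[N:1]#[N:7]`

As drawn, from left to right, either reaction is a retro-Diels-Alder loss of dinitrogen from the bridged adduct of an azine and an alkene or allene.

One group separates the two structures: where the isopropoxy member has an isopropoxy group on a ring carbon, the hydrogen member has a hydrogen. Each reactant is a bicycle with two bridgehead carbons, C2 and C3; C2 carries a methyl group and C3 a hydrogen. Three bridges link these carbons: N7 and N1 joined by a double bond, N8 and N5 joined by a double bond, and a two-carbon bridge. In the isopropoxy member this last bridge consists of a methylene bonded to C2 and the carbon with the isopropoxy group, which is bonded to C3. In the hydrogen member both bridge carbons are methylenes. The changed group therefore stands next to C3, an atom that loses a bond, on a carbon that neither gains nor loses one as drawn.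

In both reactions C2-N7 and N1-C3 break, and no new bond forms between separate atoms. C2-N8 rises to a double bond, C3-N5 rises to a double bond, N5-N8 drops to a single bond, and N7-N1 becomes the triple bond of dinitrogen. Each member gives dinitrogen and a monocyclic azine. That ring is six-membered and keeps the methyl group and, in the isopropoxy member, the isopropoxy group.

Two barriers that lie 1.0 kcal/mol or less apart count as too close to call; the kind of energy and the level stay the same throughout: electronic energy, at B3LYP-D3(BJ)/def2-SVP; the zero of both barriers is the reactant at its lowest located minimum; both media use one set of geometries, optimised in the gas phase.

In the gas phase one finds a barrier of 11.2 kcal/mol for the isopropoxy member and of 9.8 kcal/mol for the hydrogen member; the gap is 1.4 kcal/mol, and the lower barrier is the hydrogen member's.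

In a conductor-like polarizable continuum model of acetonitrile the calculation gives 10.8 kcal/mol for the isopropoxy member and 9.8 kcal/mol for the hydrogen member, a gap of 1.0 kcal/mol: too close to call.

Between the gas phase and the conductor-like model of acetonitrile the two barriers move by -0.4 kcal/mol (the isopropoxy member) and 0.0 kcal/mol (the hydrogen member); the gap between the two, counted as the hydrogen member's barrier less the isopropoxy member's, changes from -1.4 kcal/mol to -1.0 kcal/mol, by 0.4 kcal/mol.

With 416 pairs of 385 reactions of this class counted, the median size of a barrier's move is 1.7 kcal/mol, that of a gap's move 0.1 kcal/mol; 0.3 kcal/mol or less is the move of eight gaps in ten; of the 71 pairs whose gap is called in the gas phase, the order in the conductor-like model of acetonitrile is the same in 44, the reverse in none and too close to call in 27; this pair is among those counted.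

If a further pair of this class is in question, what the gap is in the gas phase serves as the estimate in the conductor-like model of acetonitrile, and eight of ten stay within 0.3 kcal/mol of that; against a gap's 0.1 kcal/mol, a barrier's own median move is 1.7 kcal/mol: twice as much or more; what is counted is what the change of medium does to a pair's gap, not the error of the continuum model.

The gap of this pair moves by 0.4 kcal/mol, which lies beyond the 0.3 kcal/mol that covers eight cases of ten; the pair's order, called in the gas phase, comes too close to call in the conductor-like model of acetonitrile.

How often such an estimate holds was counted on some computed cases of the class; for further cases it may hold less often.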